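Student: How does the ring close in this step: `[c:6]1c(OC[CH:1]=[CH2:7])c(C(=O)N2c3c(cc(Br)cc3)CC2)ccc1Nc1nc(nc(n1)N1C[C@H](C[C@H](C1)N)N)N1C[C@@H](N)C[C@@H](N)C1>>O=C(N1CCc2cc(ccc12)Br)c1c2[c:6](c(Nc3nc(N4C[C@H](C[C@@H](N)C4)N)nc(N4C[C@@H](N)C[C@@H](N)C4)n3)cc1)[CH2:7][CH:1]CO2`?

Tutor: Let's begin with the groups around the reacting atoms in the drawn reactant. C6 is the ring carbon that carries the radical. One neighbour of C6 bears the allyloxy group, and the other bears the nitrogen that links the benzene ring to the triazine ring. The allyl chain runs from the oxygen to a methylene group, then to C1 and the terminal C7, with C7-C1 drawn as a double bond. The amide group sits on the ring carbon next to the one bearing the oxygen.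

The change drawn is an attack of an aryl radical on an allyl group that closes a six-membered ring.

Now compare the two drawings. C7-C6 forms, and C7-C1 drops to a single bond. The product carries its radical on C1, and the drawings show no bond breaking.

How close are C7 and C6 at the saddle point, and what has happened to C7-C1 there? The reactant has a C7-C1 separation of 1.32 Å at the reactant end of the path. The saddle point has C7-C6 of length 2.30 Å in the transition structure and C7-C1 measuring 1.35 Å at the saddle point. The product has C7-C6 at 1.51 Å at the product end and C7-C1 measuring 1.48 Å at the end of the path.

How large is the barrier, and where does the step land? For the energies, counting starts at the minimum at the start of the path, in gas-phase free energy (298 K and 1 atm, low modes treated after Grimme). The source of both geometries and energies is a neural network potential named OrbMol v2. This ring closure faces a 7.6 kcal/mol barrier. The step comes with a -36.4 kcal/mol reaction energy from start to end of the path. The path began from a single initial conformer. The potential stands in for ωB97M-V with def2-TZVPD.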